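`[N-:7]=[N+:2]=[O:6].COC(=O)[CH:8]=[C:1](C)C>>COC(=O)[C@H:8]1[N:7]=[N:2][O:6][C:1]1(C)C`

`[N-:7]=[N+:2]=[O:6].CC(=O)OC[CH:8]=[C:1](C)C>>CC(=O)OC[C@H:8]1[N:7]=[N:2][O:6][C:1]1(C)C`

Each of the two reactions drawn here, read from left to right, is a 1,3-dipolar cycloaddition of nitrous oxide to an alkene.

What stays the same in the methoxycarbonyl member and the acetoxymethyl member is nitrous oxide, a chain of three atoms: N7 at one end with the formal negative charge, N2 in the middle with the formal positive charge, and O6 at the other end. Also the same is the alkene carbon C1, which carries two methyl groups and is doubly bonded to C8. In both reactions two bonds form: O6-C1 joins the oxygen end of nitrous oxide to the carbon with the two methyl groups, and N7-C8 joins its nitrogen end to the other alkene carbon. C1-C8 drops to a single bond. O6-N2 drops to a single bond. None of the drawn connections between atoms is lost. The one group that is changed stands on C8, an atom that gains a bond; C8 also carries one hydrogen. In the methoxycarbonyl member this group is a methyl ester attached through its carbonyl carbon. In the acetoxymethyl member it is a methylene carbon bearing the oxygen of an acetate ester. Each product is a five-membered ring of C1, C8, N7, N2 and O6, with a double bond between N7 and N2, two methyl groups on C1 and the changed group on the stereocentre C8.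

For either member a barrier is the height above the separated molecules; no lower barrier is named where the two lie within 1.0 kcal/mol; electronic energy and the level B3LYP-D3(BJ)/def2-SVP apply to every barrier here; both media use one set of geometries, optimised in the gas phase.

In the gas phase the calculation gives 24.3 kcal/mol for the methoxycarbonyl member and 23.4 kcal/mol for the acetoxymethyl member, a gap of 0.9 kcal/mol: too close to call.

In a conductor-like polarizable continuum model of acetonitrile one finds a barrier of 24.8 kcal/mol for the methoxycarbonyl member and of 22.7 kcal/mol for the acetoxymethyl member, a gap of 2.1 kcal/mol with the acetoxymethyl member as the lower.

Set against the gas phase, the conductor-like model of acetonitrile moves the methoxycarbonyl member's barrier by +0.5 kcal/mol and the acetoxymethyl member's by -0.7 kcal/mol: the gap (the acetoxymethyl member's barrier less the methoxycarbonyl member's) goes from -0.9 kcal/mol to -2.1 kcal/mol and so moves by 1.2 kcal/mol.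

With 268 pairs of 236 reactions of this class counted, barriers move by 0.4 kcal/mol in the median, gaps by 0.5 kcal/mol, each taken without its sign; in eight of ten pairs the gap moves by 1.0 kcal/mol at most; of the 143 pairs whose gap is called in the gas phase, the order in the conductor-like model of acetonitrile is the same in 127, the reverse in none and too close to call in 16; this pair is one of those counted.

As for a further pair of this class, the gap in the gas phase stands for the gap in the conductor-like model of acetonitrile, give or take 1.0 kcal/mol in eight cases of ten; the barriers themselves move no further in this class: 0.4 kcal/mol in the median against 0.5 kcal/mol; what is counted is what the change of medium does to a pair's gap, not the error of the continuum model.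

With 1.2 kcal/mol, the move of this pair's gap lies beyond the allowance of 1.0 kcal/mol; and an order that cannot be called in the gas phase is called in the conductor-like model of acetonitrile: the lower barrier is the acetoxymethyl member's.

How often such an estimate holds was counted on some computed cases of the class; for further cases it may hold less often.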